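At the reactant end of the path no bond has started to change, and what sits there is an open chain: `CC(C)(C)/C=C/C=C\C=C=O`. With labels on the reacting atoms, the step as drawn is `CC(C)(C)/[CH:9]=[CH:1]/[CH:2]=[CH:3]\[CH:5]=[C:6]=O>>CC(C)(C)[C@@H:9]1[CH:1]=[CH:2][CH:3]=[CH:5][C:6]1=O`. As drawn, from left to right, this step is a six-electron ring closure of a dienylketene to a cyclohexa-2,4-dienone.

I take the chain atom by atom, the way I read any scheme. C9 carries the tert-butyl group and one hydrogen, and it is double-bonded to C1. C1 is joined by a single bond to C2, C2 is double-bonded to C3, C3 is joined by a single bond to C5, and C5 is double-bonded to C6. C6 is the ketene carbon: it carries no hydrogen, and its other double bond goes to oxygen. C1, C2, C3 and C5 each carry one hydrogen and no other group, so the tert-butyl group is the one substituent on the chain. The C2-C3 double bond is drawn cis, with C1 and C5 on the same side of it. The C9-C1 double bond is drawn trans, with the tert-butyl group and C2 on opposite sides.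

The product is `CC(C)(C)[C@@H:9]1[CH:1]=[CH:2][CH:3]=[CH:5][C:6]1=O`. Its six-membered ring runs through C9, C1, C2, C3, C5 and C6. The new bond C6-C9 closes that ring by joining the two ends of the chain, and no bond breaks. Along the chain, C1-C9 drops to a single bond, C2-C1 rises to a double bond, C3-C2 drops to a single bond, C5-C3 rises to a double bond, and C6-C5 drops to a single bond. That makes one bond formed, two raised to double bonds and three dropped to single bonds, all in the same step. The carbon-oxygen double bond is there on both sides, and in the product it is a ring ketone at C6.

Now the two carbons of the new bond. C9 brings the tert-butyl group and its hydrogen, and in the product it has four different neighbours: that hydrogen, the tert-butyl group, C1 and C6. It is drawn there as a stereocentre. C6 brings the oxygen. In the ring, the carbon bearing the tert-butyl group stands right next to the carbonyl carbon.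

Counted from the minimum at the reactant end of the path, the energies are electronic, at B3LYP-D3(BJ)/def2-SVP in the gas phase; how far a bond has come is measured by the share made of its change in Wiberg bond order from end to end of the path. This step's barrier is 7.9 kcal/mol and its reaction energy -26.1 kcal/mol. The saddle point has C6-C9 at 2.23 Å (bond order 0.29). At the saddle point the forming bond has come 29% of its way; its class, 94 steps computed alike, has a median of 28%, with eight of ten from 25% to 29%: this step lies at the upper edge of that span, within a point of its end. Cut in two at their median reaction energy, -28.2 kcal/mol, these steps stand so: the more downhill half has its saddle points at a median of 27%, the other half at 28%: within a point of each other: in this class the two halves do not part; this step is of the less downhill half. The 87 classes computed alike, cut in three by their median reaction energies: in the most downhill third (-107.9 kcal/mol to -31.5 kcal/mol) the classes' saddle points lie at a median of 27%, in the middle third at 39%, in the third at the uphill end (-9.5 kcal/mol to +39.7 kcal/mol) at 51%; this step's class, at -28.2 kcal/mol, is of the middle third; for related steps textbooks know this direction, the more downhill the earlier the saddle point, as the Hammond postulate. Eight of ten or more of the steps of this step's class keep within 3 points of its median; allow for as much on a next step of the class.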